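`C[C:5]1(C)[C:7](=O)[O:2][C@@H:1]1c1ccncc1>>C[C:5](C)=[CH:1]c1ccncc1.O=[C:7]=[O:2]`

`CC(C)(C)[C@@H:1]1[O:2][C:7](=O)[C:5]1(C)C>>CC(C)(C)[CH:1]=[C:5](C)C.O=[C:7]=[O:2]`

As drawn, from left to right, either reaction is a loss of carbon dioxide from a beta-lactone ([2+2] cycloreversion to an alkene).

Single change between the two structures: the group on C1, a 4-pyridyl group in the 4-pyridyl member and a tert-butyl group in the tert-butyl member. Everything else in the two drawings is identical, apart from the handedness at C1, which does not affect the barriers. Each reactant holds a four-membered ring of three carbons and one oxygen. Going round it: C1 carries one hydrogen and the varied group and is bonded to O2; O2 is bonded to the carbonyl carbon C7; C7 is bonded to C5; C5 carries two methyl groups and is bonded back to C1. In the 4-pyridyl member, C1 is attached to the ring carbon opposite the pyridine nitrogen; in the tert-butyl member, C1 is attached to a carbon bearing three methyl groups. In both reactions two ring bonds break, C5-C7 and C1-O2. C5-C1 rises to a double bond, and O2-C7 rises to a double bond. The varied group sits directly on C1, an atom that loses a bond. Products: O2, C7 and the carbonyl oxygen become carbon dioxide; the rest is an alkene with the two methyl groups on C5 and the hydrogen and the varied group on C1.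

Both kinds of energy are computed on one set of geometries, optimised at B3LYP-D3(BJ)/def2-SVP, with the harmonic frequencies from there; the two barriers have the same kind of zero: the reactant at its lowest located minimum; every barrier below is computed at B3LYP-D3(BJ)/def2-SVP in the gas phase; two barriers that lie 1.0 kcal/mol or less apart count as too close to call; a free energy here means 298.15 K and an ideal gas at 1 atm for every molecule.

In electronic energy the calculation gives 39.3 kcal/mol for the 4-pyridyl member and 36.1 kcal/mol for the tert-butyl member, a gap of 3.2 kcal/mol with the tert-butyl member as the lower.

In free energy one finds a barrier of 36.0 kcal/mol for the 4-pyridyl member and of 33.5 kcal/mol for the tert-butyl member; between the two lies a gap of 2.5 kcal/mol, the tert-butyl member being the lower.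

The 4-pyridyl member's barrier moves by -3.3 kcal/mol from electronic energy to free energy, the tert-butyl member's by -2.6 kcal/mol; the gap, the tert-butyl member's barrier less the 4-pyridyl member's, goes from -3.2 kcal/mol to -2.5 kcal/mol: a move of 0.7 kcal/mol.

Among 196 counted pairs that 106 reactions of the class form, a single barrier moves by a median of 3.1 kcal/mol, the gap of a pair by a median of 0.3 kcal/mol, signs left aside; eight of ten gaps stay within 0.7 kcal/mol; where the gap is called in electronic energy, in 151 pairs, the order holds in free energy in 142, turns in none and is too close to call in 9; this pair is one of those counted.

Where a further pair of the class comes in, the gap in free energy is usually found within 0.7 kcal/mol of the gap in electronic energy; a single barrier is another matter: its median move, 3.1 kcal/mol, is at least twice the gap's, 0.3 kcal/mol; the 0.7 kcal/mol comes from the spread of the gaps' moves and says nothing of the error of the harmonic treatment.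

With 0.7 kcal/mol, the move of this pair's gap lies within the allowance of 0.7 kcal/mol; the order of the two holds, with the tert-butyl member the lower in electronic energy as in free energy.

How often such an estimate holds was counted on some computed cases of the class; for further cases it may hold less often.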